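`O=[C:8]1[CH:5]=[C:6](Cl)[C@@H:3]1F`

A: Start with the groups on the ring of the reactant. C8 is the carbonyl carbon of a four-membered ring. Its neighbour C3 carries the fluorine and a hydrogen. C6, the other neighbour of C3, carries the chlorine, and C5 carries a hydrogen and is double-bonded to C6.

B: Draw me the step.

A: Here it is: `O=[C:8]1[CH:5]=[C:6](Cl)[C@@H:3]1F>>O=[C:8]=[CH:5]/[C:6](Cl)=[CH:3]\F`.

A: The step drawn here, read from left to right, is an electrocyclic ring opening of a cyclobutenone to a vinylketene.

B: Which bonds change?

A: C8-C3 breaks and C5-C6 drops to a single bond, while C8-C5 and C6-C3 each rise to a double bond.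

B: What would one expect for the barrier from the structures alone?

A: The forecaster reasoned that the fluorine on C3 would donate its lone pairs into the breaking bond. It expected an outward rotation of the fluorine to trim the barrier, but it mistook the direction: the drawn product has the fluorine cis to C5, so the rotation is inward.

B: And the balance between the two sides?

A: The forecaster argued that the opening of the four-membered ring would be offset by the lost carbon-carbon bond. It thought that fluorine would prefer the saturated carbon of the reactant to a vinylic one. The forecaster expected a product lying above the reactant.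

B: How high is the climb, then?

A: What follows is electronic energy at ωB97M-V/def2-TZVP on geometries from B3LYP-D3(BJ)/def2-SVP in the gas phase wherever nothing else is named, with each barrier counted from the reactant at its lowest located minimum. The calculation gives a barrier of 35.2 kcal/mol in electronic energy above the reactant at its lowest located minimum at ωB97M-V/def2-TZVP//B3LYP-D3(BJ)/def2-SVP in the gas phase. The blind forecast of 27.0 kcal/mol for the barrier in electronic energy above the reactant at its lowest located minimum at ωB97M-V/def2-TZVP//B3LYP-D3(BJ)/def2-SVP in the gas phase was 8.2 kcal/mol too low.

B: How do other levels compare on the same geometries?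

A: On the geometries optimised at B3LYP-D3(BJ)/def2-SVP, the saddle point's and those of the minima on both sides, the barrier in electronic energy above the reactant at its lowest located minimum in the gas phase comes to 31.0 kcal/mol at B3LYP-D3(BJ)/def2-SVP, 34.4 kcal/mol at M06-2X/def2-TZVP, 33.5 kcal/mol at PBE0-D3(BJ)/def2-TZVP, 35.6 kcal/mol at ωB97X-D/def2-TZVP and 35.2 kcal/mol at ωB97M-V/def2-TZVP.

B: And set against the geometry's own level?

A: Taking them one at a time, set against B3LYP-D3(BJ)/def2-SVP, PBE0-D3(BJ)/def2-TZVP//B3LYP-D3(BJ)/def2-SVP raises the barrier, counted from the reactant at its lowest located minimum, by 2.5 kcal/mol, both in electronic energy in the gas phase. Next, set against B3LYP-D3(BJ)/def2-SVP, M06-2X/def2-TZVP//B3LYP-D3(BJ)/def2-SVP raises the barrier, counted from the reactant at its lowest located minimum, by 3.3 kcal/mol, both in electronic energy in the gas phase. And last, set against B3LYP-D3(BJ)/def2-SVP, ωB97X-D/def2-TZVP//B3LYP-D3(BJ)/def2-SVP raises the barrier, counted from the reactant at its lowest located minimum, by 4.6 kcal/mol, both in electronic energy in the gas phase.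

B: Where does the step lead?

A: The path has a reaction energy in electronic energy between the minima at the two ends of the path at ωB97M-V/def2-TZVP//B3LYP-D3(BJ)/def2-SVP in the gas phase that comes to -0.7 kcal/mol. The same ends show a reaction energy in electronic energy between the minima at the two ends of the path at B3LYP-D3(BJ)/def2-SVP in the gas phase that comes to -4.1 kcal/mol. The separated molecules show a reaction energy in electronic energy between the separate, relaxed molecules of the two sides at ωB97M-V/def2-TZVP//B3LYP-D3(BJ)/def2-SVP in the gas phase that comes to -1.6 kcal/mol. The blind forecast of 5.0 kcal/mol for the reaction energy in electronic energy between the separate, relaxed molecules of the two sides at ωB97M-V/def2-TZVP//B3LYP-D3(BJ)/def2-SVP in the gas phase was 6.6 kcal/mol too high.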